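`C=C[C:8]([CH:3]=[CH2:1])=[O:2].c1ccc(S[CH:7]=[CH2:4])cc1`

Start with what sits on the reacting atoms, and keep the drawing in front of you. In the ketone, O2 is the carbonyl oxygen on C8, and C8 carries a second vinyl group besides the arm that runs through C3 to C1, a bare methylene end. In the vinyl sulfide, C7 bears the phenylthio group, and C4 is the other methylene end. Here is the reaction as drawn: `C=C[C:8]([CH:3]=[CH2:1])=[O:2].c1ccc(S[CH:7]=[CH2:4])cc1>>C=C[C:8]1=[CH:3][CH2:1][CH2:4][C@@H:7](Sc2ccccc2)[O:2]1`. The step drawn here, read from left to right, is a hetero-Diels-Alder reaction of a heterodiene with an alkene.

What must change? You can read that off the two sides. Two new bonds form, C1-C4 and O2-C7. The drawn product has a ring of six atoms: O2, C8, C3, C1, C4 and C7. In that ring C3-C8 gains double-bond character, while C1-C3, C8-O2 and C4-C7 each drop to a single bond.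

What would you expect from these structures alone? The forecaster reasoned that the two partners would be polarized in opposite senses. It reasoned that sulfur would enrich C4 and that C1 would be the most electrophilic site of the ketone. From that one would expect C1-C4 to change ahead of O2-C7, with O2-C7 developing only on the way down. The forecaster concluded that the step would still run in one stage through one transition state. The forecaster judged that this transition state would be central. The forecaster reasoned that the extra vinyl group and the sulfur would lower the barrier somewhat against a plain enone.

Now walk along the path from the reactant end. The setting, unless another is named: electronic energy, B3LYP-D3(BJ)/def2-SVP, the gas phase, with a barrier measured from the complex of the two partners. Bond orders are Wiberg bond orders in the IAO basis. Keep your eye on C1-C4 and O2-C7: 24% into the stretch of the path in which the bonds change, the electronic energy at B3LYP-D3(BJ)/def2-SVP in the gas phase stands at 14.4 kcal/mol above the complex of the two partners; C1-C4 is 2.03 Å long (bond order 0.40), O2-C7 is 2.76 Å long (0.08).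

Where does the transition state lie? 31% of the stretch of the path in which the bonds change lies before the transition state. The blind forecast that the transition state would be central does not hold: early or late is judged here by the bond orders: on average the two forming bonds have come 34% of their way at the transition state (early under 40%, late over 60%), which makes it early; the place on the way, in per cent of the stretch, is a second measure.

How high is it? The calculation arrives at a barrier that comes to 21.2 kcal/mol in electronic energy above the complex of the two partners at ωB97M-V/def2-TZVP//B3LYP-D3(BJ)/def2-SVP in the gas phase. The path's own profile has a barrier that comes to 15.7 kcal/mol in electronic energy above the complex of the two partners at B3LYP-D3(BJ)/def2-SVP in the gas phase. The blind forecast of 22.0 kcal/mol for the barrier in electronic energy above the complex of the two partners at B3LYP-D3(BJ)/def2-SVP in the gas phase turned out 6.3 kcal/mol too high.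

Do C1-C4 and O2-C7 change together or one after the other? The blind forecast that C1-C4 would change before O2-C7 along the path holds: along the path O2-C7 lags behind C1-C4. Take the bonds one at a time: C1-C4 has made half of its change by 29% of the stretch of the path in which the bonds change, and O2-C7 has made half of its change by 74% of that stretch. On the shape of the path, the blind forecast that the path would run in one stage holds: the path runs in one stage.

Now look at O2-C7 and C1-C4 once more: 99% into the stretch of the path in which the bonds change, the electronic energy at B3LYP-D3(BJ)/def2-SVP in the gas phase stands at 9.4 kcal/mol below the complex of the two partners; C1-C4 is 1.55 Å long (bond order 0.98), O2-C7 is 1.58 Å long (0.84). The point at 99% of that stretch is not the path's end: its energy stands 15.0 kcal/mol above the minimum at the product end of the path. The step has a -24.4 kcal/mol reaction energy in electronic energy between the minima at the two ends of the path at B3LYP-D3(BJ)/def2-SVP in the gas phase.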